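`O=[C:5]=[C:7](Cl)Cl.CC(C)(C)[C:2]#[CH:9]>>CC(C)(C)[C:2]1=[CH:9][C:7](Cl)(Cl)[C:5]1=O`

`O=[C:5]=[C:7](Cl)Cl.Cl[C:2]#[CH:9]>>O=[C:5]1[C:7](Cl)(Cl)[CH:9]=[C:2]1Cl`

The pair shown is made of two reactions of a single class: from left to right as drawn, a [2+2] cycloaddition of a ketene with an alkyne to a cyclobutenone each time.

One swap separates the two: the group on C2 is tert-butyl in the tert-butyl member and a chlorine atom in the chloro member. The left-hand side of each reaction holds two molecules. One is the ketene, identical in both members, with two chlorines on C7, C7 double-bonded to C5, and C5 double-bonded to oxygen. The other is a terminal alkyne, C2 triple-bonded to C9. The right-hand side holds one molecule, a cyclobutenone. Its ring has four atoms, all carbon. Going round from the carbonyl carbon C5, the ring runs through C7, C9 and C2 and closes back on C5. For both members, C7-C9 and C5-C2 are new bonds. C7-C5, double in the ketene, drops to a single bond. C2-C9 is triple on the left and double on the right. Nothing is cut: C7 and C5 stay bonded, and so do C2 and C9. The swapped group sits directly on C2, an atom whose bonds change, on both sides of each reaction. In the tert-butyl member C2 holds the group's central carbon, with three methyl groups beyond it. In the chloro member C2 holds the chlorine itself.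

Right-hand side less left-hand side, taken between the separate, relaxed molecules of the two sides: that is either member's reaction energy; lower means more negative or less positive, and a lower member is named only where the two differ by more than 1.0 kcal/mol; the structures of reactants and products were optimised once, at B3LYP-D3(BJ)/def2-SVP, and both levels use them; the reaction energies compared are electronic ones, for the gas phase.

At M06-2X/def2-TZVP the tert-butyl member shows a reaction energy of -53.0 kcal/mol, the chloro member one of -55.8 kcal/mol; the difference comes to 2.8 kcal/mol, and the lower value belongs to the chloro member.

At ωB97M-V/def2-TZVP the reaction energy of the tert-butyl member is -56.8 kcal/mol and that of the chloro member -59.9 kcal/mol: a difference of 3.1 kcal/mol, and the chloro member lies lower.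

Run the chloro member's reaction forwards and the tert-butyl member's backwards, on paper: the energy of that exchange is the chloro member's reaction energy less the tert-butyl member's.

From M06-2X/def2-TZVP to ωB97M-V/def2-TZVP, -3.8 kcal/mol is the shift of the tert-butyl member's reaction energy and -4.1 kcal/mol that of the chloro member's; that takes the difference from -2.8 kcal/mol to -3.1 kcal/mol: a change of 0.3 kcal/mol.

From 55 reactions of this class 63 pairs were formed and counted: the median sizes are 3.7 kcal/mol for the shift of a reaction energy and 0.3 kcal/mol for the change of a difference; in eight pairs out of ten the change stays at 0.6 kcal/mol or less; a lower member is named at M06-2X/def2-TZVP in 58 pairs; at ωB97M-V/def2-TZVP that member stays lower in 55, gives way in none, and the call is too close in 3; that count includes this pair.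

In the case of one more pair from this class, estimate the difference at ωB97M-V/def2-TZVP by the one at M06-2X/def2-TZVP; eight times out of ten the two lie within 0.6 kcal/mol; the lower member stays the lower in 55 of 58 pairs that can be ranked; one reaction energy alone shifts by 3.7 kcal/mol in the median, at least double the 0.3 kcal/mol of a difference; agreement between the two settings is counted; the accuracy of either level is a separate matter.

In this pair the difference changes by 0.3 kcal/mol, within the rule's 0.6 kcal/mol; at M06-2X/def2-TZVP as at ωB97M-V/def2-TZVP, the lower reaction energy belongs to the chloro member.

How often such an estimate holds was counted on some computed cases of the class; for further cases it may hold less often.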